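Notes to self on a blind forecast. The forecaster could see the two structures, the list of changing bonds, and the level and medium that were asked about. It could see no number from the calculation.

The step is `N[CH:1]([NH:6]O)[CH2:7][OH:5]>>N[CH:1]([OH:5])[CH2:7][NH:6]O`. In the reactant `N[CH:1]([CH2:7][OH:5])[NH:6]O`, C1 carries an amino group and the hydroxylamino nitrogen N6, and its neighbour C7 carries the hydroxyl oxygen O5. In the product `N[CH:1]([OH:5])[CH2:7][NH:6]O`, O5 sits on C1 and N6 sits on C7. Four bonds change: C7-N6 forms, C1-O5 forms, C7-O5 breaks, C1-N6 breaks. The reacting atoms C1, C7, O5 and N6 make a ring of four atoms at the transition state.

Now the reasoning of the forecast. The forecaster pictured both heteroatoms bridging the carbon-carbon bond at once in a tight four-membered arrangement. It reasoned that overlap at each carbon would be poor with old and new bonds squeezed into one narrow plane. The forecaster mistakenly thought that neither migrating group could use a lone pair to ease its shift, though O5 and N6 each have a lone pair that can help in bridging. It reasoned that the amino group on C1 could help the carbon that gives up its nitrogen, but it expected this help to take away only a small part of the cost. A costly barrier was therefore expected. The forecaster judged reactant and product to be close analogues and expected them to lie near each other in energy. The forecaster concluded that bond making and bond breaking should be about evenly balanced at the saddle point, and that the transition state would be central. For the lengths, it reasoned that both forming bonds should be partly made to about the same degree, and that the carbon-nitrogen contact should be somewhat longer than the carbon-oxygen one.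

Next, the geometry. At the four-membered ring the calculation gives lengths of 2.07 Å for C7-N6 and 2.21 Å for C1-O5 and 1.94 Å for C7-O5 and 2.24 Å for C1-N6 at the transition state. For the bond orders a convention is needed: bond orders are Wiberg bond orders in the IAO basis and charges are IAO charges, at B3LYP-D3(BJ)/def2-SVP on the data set's geometries. On the two bonds that form: C7-N6 has made 40% of its change in bond order at the transition state, and C1-O5 has made 18% of its change in bond order. C7-N6 is thus further along and shorter than C1-O5, against the guess that it would be about equally made and somewhat longer. On the two bonds that break: C7-O5 has made 61% of its change in bond order, and C1-N6 has made 86% of its change in bond order. Bond breaking thus runs ahead of bond making, where the forecaster expected a roughly even balance. Over the whole ring, the four forming and breaking bonds have made 51% of their change in bond order on average. For the heteroatom charges the calculation gives a charge of -0.74 e on O5 and a charge of -0.43 e on N6.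

Then the energies, with the convention stated once: unless something else is named, an energy here is an electronic energy at B3LYP-D3/TZVP in the gas phase, and a barrier is counted from the reactant as the data set optimised it on its own. The energies are the RGD1 data set's own, at B3LYP-D3/TZVP; the set assigned the saddle point to this reaction with a trained classifier and reports no path followed from it at a DFT level; bond orders and charges are ours, at B3LYP-D3(BJ)/def2-SVP on the data set's geometries. For the forward step the calculation gives a barrier of 79.2 kcal/mol in electronic energy at B3LYP-D3/TZVP in the gas phase (above the reactant as the data set optimised it on its own). Between the two sides it gives a -6.5 kcal/mol reaction energy in electronic energy at B3LYP-D3/TZVP in the gas phase (between the molecules of the two sides, each as the data set optimised it on its own). For the way back it gives a reverse barrier of 85.7 kcal/mol in electronic energy at B3LYP-D3/TZVP in the gas phase (above the product as the data set optimised it on its own).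

Verdicts, item by item. On the height of the barrier: the blind forecast of 56.0 kcal/mol for the barrier in electronic energy at B3LYP-D3/TZVP in the gas phase (above the reactant as the data set optimised it on its own) was 23.2 kcal/mol too low. On the position of the saddle point: the blind forecast that the transition state would be central holds: this is a central transition state. On the new carbon-nitrogen contact: the blind forecast of 2.15 Å for C7-N6 at the transition state was 0.08 Å too long, which counts as a hit. On the new carbon-oxygen contact: the forecast of 2.05 Å for C1-O5 was 0.16 Å too short.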